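`CC(C)(C)[S@:9](=[O:7])[S:2][CH2:1]c1cc(F)cc(F)c1>>CC(C)(C)[S:9][OH:7].Fc1cc(F)cc([CH:1]=[S:2])c1`

`COC(=O)C[CH2:1][S:2][S@:9](C(C)(C)C)=[O:7]>>COC(=O)C[CH:1]=[S:2].CC(C)(C)[S:9][OH:7]`

Taken from left to right as drawn, each of the two reactions is a syn elimination of a thiosulfinate over five centres, giving a thiocarbonyl compound and a sulfenic acid.

Common to the 3,5-difluorophenyl member and the (methoxycarbonyl)methyl member: the left-hand side is one thiosulfinate molecule, with the same reacting chain. S9 carries a tert-butyl group and a double bond to O7, and a single bond joins S9 to S2. S2 is bonded to C1, and C1 carries H1, a second hydrogen and the varied group. The right-hand side is two molecules in each member. One is the sulfenic acid, identical in both: the tert-butyl group on S9, S9 bonded to O7, O7 bonded to the former H1. The other is the thiocarbonyl compound, built on C1 and S2, and this one differs between the members.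

Bond changes, once for both. New on the right: H1-O7. Gone from the left: H1-C1 and S2-S9. C1-S2 rises to a double bond. S9-O7 drops to a single bond.

The changed group is the one on C1. In the 3,5-difluorophenyl member, a ring carbon of the difluorinated benzene ring is bonded to C1. In the (methoxycarbonyl)methyl member, a methylene carbon is bonded to C1, and that methylene carries the ester group. On both sides the group sits directly on C1, an atom whose bonds change: on the left C1 is the saturated carbon bearing S2, on the right the thiocarbonyl carbon. The fluorines and the ester group stand further off.

The four reaction energies are electronic energies, computed at B3LYP-D3(BJ)/def2-SVP; the structures of reactants and products were optimised once, in the gas phase, and both media use them; either member's reaction energy is a difference between the separate, relaxed molecules of the two sides: right-hand side less left-hand side; two reaction energies within 1.0 kcal/mol of each other are too close to call; otherwise the more negative one is named as the lower. The 3,5-difluorophenyl member's reaction energy in the gas phase amounts to 15.4 kcal/mol, the (methoxycarbonyl)methyl member's to 20.3 kcal/mol; the two differ by 4.9 kcal/mol, with the 3,5-difluorophenyl member the lower. Taken in a conductor-like polarizable continuum model of acetonitrile, the reaction energy is 13.4 kcal/mol in the 3,5-difluorophenyl member's case and 17.4 kcal/mol in the (methoxycarbonyl)methyl member's; the difference comes to 4.0 kcal/mol, and the lower value belongs to the 3,5-difluorophenyl member. Run the (methoxycarbonyl)methyl member's reaction forwards and the 3,5-difluorophenyl member's backwards, on paper: the energy of that exchange is the (methoxycarbonyl)methyl member's reaction energy less the 3,5-difluorophenyl member's. Putting the conductor-like model of acetonitrile in place of the gas phase shifts the 3,5-difluorophenyl member's reaction energy by -2.0 kcal/mol and the (methoxycarbonyl)methyl member's by -2.9 kcal/mol; the difference between the two changes by 0.9 kcal/mol, from +4.9 kcal/mol to +4.0 kcal/mol. From 64 reactions of this class 82 pairs were formed and counted: a pair's difference changes by a median of 0.5 kcal/mol, against 2.2 kcal/mol for a reaction energy alone, both as sizes; in eight pairs out of ten the change is 1.1 kcal/mol or less; of 65 pairs with a lower member in the gas phase, that member is still the lower in the conductor-like model of acetonitrile in 60, the other one in none, and the call is too close in 5; this pair is one of the pairs counted for the class. If a pair is a new one of this class, no correction is applied: the difference in the gas phase is taken over in the conductor-like model of acetonitrile, and eight times out of ten that misses by 1.1 kcal/mol or less; the lower member stays the lower in 60 of 65 pairs that can be ranked; a difference changes by 0.5 kcal/mol in the median, a reaction energy on its own shifts by 2.2 kcal/mol: at least twice as much; the accuracy of the continuum model is not what these counts test. For this pair the rule is off by 0.9 kcal/mol, a miss within the 1.1 kcal/mol that covers eight pairs in ten; in the gas phase as in the conductor-like model of acetonitrile, the lower reaction energy belongs to the 3,5-difluorophenyl member.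

How often such an estimate holds was counted on some computed cases of the class; for further cases it may hold less often.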